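Which bonds must be made and which broken in `CC(=O)[CH:5]=[N+:2]=[N-:4].CCOC(=O)C[C:8]#[CH:1]>>CCOC(=O)C[C:8]1=[CH:1][C@@H:5](C(C)=O)[N:2]=[N:4]1`, and what sits at the atoms that carry them?

As drawn, from left to right, this step is a 1,3-dipolar cycloaddition of a diazo compound to an alkyne.

C5-C1 and N4-C8 are the two bonds to be made, and no bond between two atoms is broken outright. C5-N2 drops to a single bond. C1-C8 is a triple bond in the alkyne and a double bond in the product.

The diazo compound is a ketone: an acetyl group stands on C5, which also carries one hydrogen. Its chain of three reacting atoms runs from C5 through N2, with the formal positive charge, to N4, with the formal negative charge. The alkyne is an ethyl ester: C1 is its terminal carbon, with one hydrogen, and C8 carries a methylene group joined to the ester group.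

The product carries neither formal charge. It is a five-membered ring of three carbon atoms and two nitrogen atoms. C1 stands between the ring carbons that bear the acetyl group and the ester side chain. C5 has four different neighbours, namely hydrogen, the acetyl carbon, C1 and N2, and the product is drawn as one stereoisomer at that atom.

Electronic energies in the gas phase are used throughout; reaction energies are differences between the separate, relaxed molecules of the two sides; one set of geometries, optimised at B3LYP-D3(BJ)/def2-SVP, serves both levels.

For this step the calculation gives a reaction energy of -46.7 kcal/mol at M06-2X/def2-TZVP and of -52.3 kcal/mol at ωB97M-V/def2-TZVP: the reaction energy shifts by -5.6 kcal/mol.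

Within the class, over 479 counted steps, the same change of level shifts the reaction energy by -5.3 kcal/mol in the median, by -6.2 kcal/mol to -4.4 kcal/mol in eight of ten; this step, one of those counted, lies inside that span.

Given a further step of the class, the estimate of the reaction energy at ωB97M-V/def2-TZVP is the value at M06-2X/def2-TZVP less 5.3 kcal/mol, usually to within 0.9 kcal/mol, that span's farthest reach from its median; that margin is on the change of level alone.

Worked on this step, -46.7 kcal/mol less 5.3 kcal/mol makes -52.0 kcal/mol; the calculation at ωB97M-V/def2-TZVP has -52.3 kcal/mol, a gap of 0.3 kcal/mol, inside the margin.

How often such an estimate holds was counted on some computed cases of the class; for further cases it may hold less often.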